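The pair: `C/[C:8](c1c(F)c(F)c(F)c(F)c1F)=[S+:3]\[O-:1].C[C:5]#[C:4]Br>>C[C@@:8]1(c2c(F)c(F)c(F)c(F)c2F)[S:3][O:1][C:4](Br)=[C:5]1C` is the pentafluorophenyl member, and `C/[C:8](c1ccc(C#N)cc1)=[S+:3]\[O-:1].C[C:5]#[C:4]Br>>C[C@:8]1(c2ccc(C#N)cc2)[S:3][O:1][C:4](Br)=[C:5]1C` is the 4-cyanophenyl member. The pair shown is made of two reactions of a single class: from left to right as drawn, a 1,3-dipolar cycloaddition of a sulfine (a thiocarbonyl oxide) to an alkyne each time.

Same in both members: the alkyne, with a bromine on C4 and a methyl group on C5, and the core of the sulfine, where C8 carries a methyl group and a double bond to S3, and S3 carries O1. The left-hand side is two molecules, the sulfine and the alkyne. As drawn, S3 has a formal plus charge, O1 a formal minus charge, and C5-C4 is a triple bond. The right-hand side is one uncharged molecule, a five-membered ring running C8, S3, O1, C4, C5 and back to C8. New on the right in both reactions: C8-C5 and O1-C4, the two bonds that form. Nothing is gone outright: every pair of atoms bonded on the left is still bonded on the right. C8-S3 drops to a single bond, and C5-C4 is a double bond on the right.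

The one change is the group on C8: a phenyl ring with fluorine on all five free ring positions in the pentafluorophenyl member, and a phenyl ring with a cyano group on the ring carbon opposite the attachment in the 4-cyanophenyl member. On both sides that group is bonded directly to C8, an atom whose bonds change. On the left, C8 is the double-bonded carbon of the sulfine; on the right, it is the ring carbon holding S3 and C5. The fluorines and the cyano group sit further off.

Structures are not part of the comparison: reactants and products are those of B3LYP-D3(BJ)/def2-SVP, and so are the harmonic frequencies; only the kind of energy changes; level and medium stay B3LYP-D3(BJ)/def2-SVP and the gas phase; lower means more negative or less positive, and a lower member is named only where the two differ by more than 1.0 kcal/mol; for both members the reaction energy is taken between the separate, relaxed molecules of the two sides, right-hand side less left-hand side; free energy is meant at 298.15 K, with each molecule as an ideal gas at 1 atm; where two molecules become one, the free motion of two is traded for vibration in one, and the entropy so lost puts the reaction energy in free energy above the electronic one. In electronic energy the reaction energy of the pentafluorophenyl member is -58.0 kcal/mol and that of the 4-cyanophenyl member -58.7 kcal/mol; with a difference of 0.7 kcal/mol no lower member is named. The reaction energies in free energy are -40.6 kcal/mol (the pentafluorophenyl member) and -42.5 kcal/mol (the 4-cyanophenyl member), so that the 4-cyanophenyl member lies 1.9 kcal/mol lower. Run the 4-cyanophenyl member's reaction forwards and the pentafluorophenyl member's backwards, on paper: the energy of that exchange is the 4-cyanophenyl member's reaction energy less the pentafluorophenyl member's. From electronic energy to free energy, +17.4 kcal/mol is the shift of the pentafluorophenyl member's reaction energy and +16.2 kcal/mol that of the 4-cyanophenyl member's: the difference goes from -0.7 kcal/mol to -1.9 kcal/mol, a change of 1.2 kcal/mol. The count for this class covers 566 pairs built from 461 reactions: 0.6 kcal/mol is the median size of a difference's change, 17.2 kcal/mol that of a reaction energy's shift; in eight pairs out of ten the change is 1.0 kcal/mol or less; a lower member can be named in electronic energy in 435 pairs: in free energy the same member is lower in 403, the other in none, and the call is too close in 32; this pair was itself counted. Given a further pair from this class, the difference in electronic energy is kept as the estimate in free energy, with 1.0 kcal/mol either way covering eight cases out of ten; in 403 of the 435 ranked pairs the lower member stays the same; single reaction energies are shifted at least twice as much, 17.2 kcal/mol against 0.6 kcal/mol in the median; agreement between the two settings is counted; the accuracy of the harmonic treatment is a separate matter. Carried over unchanged, this pair's difference would be off by 1.2 kcal/mol, outside the 1.0 kcal/mol allowed; and a ranking is possible in free energy (the 4-cyanophenyl member lower) but not in electronic energy.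

How often such an estimate holds was counted on some computed cases of the class; for further cases it may hold less often.

A basis as small as def2-SVP describes oxidised sulfur poorly. With the geometries unchanged, a better level, ωB97M-V/def2-TZVP, gives electronic reaction energies of -49.4 kcal/mol for the pentafluorophenyl member and -51.1 kcal/mol for the 4-cyanophenyl member. By those values the 4-cyanophenyl member has the lower reaction energy.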